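Two bonds have to be made in the reaction `O=[C:3]=[CH:1]C(F)(F)F.Fc1cc(F)cc([CH:2]=[O:7])c1>>O=[C:3]1[C@H:1](C(F)(F)F)[C@@H:2](c2cc(F)cc(F)c2)[O:7]1`: C1-C2 and C3-O7. Read from the labels, C1 is the ketene carbon that bears the trifluoromethyl group and one hydrogen, and C3 is the ketene carbon doubly bonded to C1 and to an oxygen atom that carries no label. C2 is the aldehyde carbon, which bears one hydrogen and an aryl ring with two fluorine atoms, and O7 is the aldehyde oxygen. C1-C2 joins carbon to carbon, and C3-O7 joins carbon to oxygen. In the same step C1-C3 drops to a single bond, and C2-O7 drops to a single bond. C1 and C3 stay joined, as do C2 and O7.

The step drawn here, read from left to right, is a [2+2] cycloaddition of a ketene with a carbonyl compound to a beta-lactone.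

The drawn product `O=[C:3]1[O:7][C@H:2](c2cc(F)cc(F)c2)[C@H:1]1C(F)(F)F` contains a four-membered ring. Going round it from C3, the ring passes through C1, C2 and O7 and returns to C3. The oxygen atom without a label remains on C3 as a carbonyl oxygen, the trifluoromethyl group remains on C1, and the aryl ring remains on C2. Every atom of the two partners ends up in this one molecule, and C1 and C2 are its two stereocentres.

To follow the step along its path, two conventions are needed. Throughout, barriers are counted from the complex of the two partners; unless something else is named they are given in electronic energy, in the gas phase, at B3LYP-D3(BJ)/def2-SVP. For the bonds, by bond order is meant the Wiberg bond order in the IAO basis. The path runs in one stage.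

Where does the transition state lie? The transition state lies at 39% of the stretch of the path in which the bonds change. There the eye goes to C1 and C2, and to C3 and O7, the atom pairs of the new bonds. 39% into the stretch of the path in which the bonds change, the electronic energy at B3LYP-D3(BJ)/def2-SVP in the gas phase stands at 24.3 kcal/mol above the complex of the two partners; C1-C2 is 2.41 Å long (bond order 0.29), C3-O7 is 1.58 Å long (0.64).

How high is the climb to that saddle point? The calculation has a barrier in electronic energy above the complex of the two partners at B3LYP-D3(BJ)/def2-SVP in the gas phase that comes to 24.3 kcal/mol. Beside it stands a barrier in electronic energy above the complex of the two partners at ωB97M-V/def2-TZVP//B3LYP-D3(BJ)/def2-SVP in the gas phase that comes to 28.2 kcal/mol.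

How far have the two forming bonds come in bond order at the transition state? The two forming bonds have made 45% of their change in bond order at the transition state, on average: by that measure (under 40% early, over 60% late) it is central; where it lies on the way, in per cent of the stretch, is another measure.

The atom pairs to read next are again C1 with C2 and C3 with O7. 99% into the stretch of the path in which the bonds change, the electronic energy at B3LYP-D3(BJ)/def2-SVP in the gas phase stands at 2.2 kcal/mol above the complex of the two partners; C1-C2 is 1.69 Å long (bond order 0.91), C3-O7 is 1.38 Å long (1.00). The point at 99% of that stretch is not the path's end: its energy stands 24.1 kcal/mol above the minimum at the product end of the path. The step comes with a -21.9 kcal/mol reaction energy in electronic energy between the minima at the two ends of the path at B3LYP-D3(BJ)/def2-SVP in the gas phase.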